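`C[c:2]1[n:7][n:4][cH:3][n:8][n:11]1.COB(OC)[C:6]#[CH:9]`

Note to self, reading this one from the drawing. The six-membered ring has four nitrogens and two carbons, with a methyl group on C2 and a hydrogen on C3; the alkyne has a boron with two methoxy groups on C6 and a hydrogen on C9: `C[c:2]1[n:7][n:4][cH:3][n:8][n:11]1.COB(OC)[C:6]#[CH:9]>>COB(OC)[C:6]1=[CH:9][C@:2]2(C)[N:7]=[N:4][C@H:3]1[N:8]=[N:11]2`.

Two bonds form, C2-C9 and C3-C6. Each end of the alkyne meets a ring carbon: C9, with its hydrogen, goes to the methyl-bearing C2, and C6, with the boron, goes to the hydrogen-bearing C3. In the drawn product, C2-N7, C2-N11, N4-C3 and N8-C3 each drop to a single bond, N7-N4 and N11-N8 each rise to a double bond, and C9-C6 drops to a double bond. All four nitrogens stay in the product, and C2 and C3 are now bridgeheads joined by three two-atom bridges: N7 and N4, N8 and N11, C6 and C9.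

As drawn, from left to right, this step is a Diels-Alder reaction of an azine with an alkyne.

How high is the saddle point of this step? What does each level of theory make of it? And how far does each value lie from the value at the geometry's own level? The saddle point and the minima on both sides were optimised at B3LYP-D3(BJ)/def2-SVP; every other level is a single point on those structures. What follows is electronic energy at B3LYP-D3(BJ)/def2-SVP in the gas phase, with each barrier counted from the separated molecules, wherever nothing else is named. The step has a barrier that comes to 11.1 kcal/mol above the separated molecules, in electronic energy at B3LYP-D3(BJ)/def2-SVP in the gas phase.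

Now the single points, one level at a time. The first of them yields a barrier that comes to 19.7 kcal/mol above the separated molecules, in electronic energy at B3LYP/6-31G(d)//B3LYP-D3(BJ)/def2-SVP in the gas phase. The second comes out with a barrier that comes to 20.7 kcal/mol above the separated molecules, in electronic energy at B3LYP/def2-SVP//B3LYP-D3(BJ)/def2-SVP in the gas phase. The third has a barrier that comes to 10.8 kcal/mol above the separated molecules, in electronic energy at PBE0-D3(BJ)/def2-TZVP//B3LYP-D3(BJ)/def2-SVP in the gas phase. The fourth ends on a barrier that comes to 15.7 kcal/mol above the separated molecules, in electronic energy at ωB97M-V/def2-TZVP//B3LYP-D3(BJ)/def2-SVP in the gas phase.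

What about the two ends of the path? The geometry's own level assigns the step a -37.5 kcal/mol reaction energy between the separate, relaxed molecules of the two sides, in electronic energy at B3LYP-D3(BJ)/def2-SVP in the gas phase. The first single point yields a -30.6 kcal/mol reaction energy between the separate, relaxed molecules of the two sides, in electronic energy at B3LYP/6-31G(d)//B3LYP-D3(BJ)/def2-SVP in the gas phase. The second comes out with a -28.9 kcal/mol reaction energy between the separate, relaxed molecules of the two sides, in electronic energy at B3LYP/def2-SVP//B3LYP-D3(BJ)/def2-SVP in the gas phase. The third has a -42.8 kcal/mol reaction energy between the separate, relaxed molecules of the two sides, in electronic energy at PBE0-D3(BJ)/def2-TZVP//B3LYP-D3(BJ)/def2-SVP in the gas phase. The fourth ends on a -36.0 kcal/mol reaction energy between the separate, relaxed molecules of the two sides, in electronic energy at ωB97M-V/def2-TZVP//B3LYP-D3(BJ)/def2-SVP in the gas phase.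

Back to the barrier, and to the distance of each single point from the geometry's own level, in the same order as before. Going from B3LYP-D3(BJ)/def2-SVP to B3LYP/6-31G(d)//B3LYP-D3(BJ)/def2-SVP, in electronic energy in the gas phase, raises the barrier, counted from the separated molecules, by 8.6 kcal/mol. Next, going from B3LYP-D3(BJ)/def2-SVP to B3LYP/def2-SVP//B3LYP-D3(BJ)/def2-SVP, in electronic energy in the gas phase, raises the barrier, counted from the separated molecules, by 9.6 kcal/mol. For the third, going from B3LYP-D3(BJ)/def2-SVP to PBE0-D3(BJ)/def2-TZVP//B3LYP-D3(BJ)/def2-SVP, in electronic energy in the gas phase, moves the barrier, counted from the separated molecules, by 0.3 kcal/mol: the two values count as about the same. And for the fourth, going from B3LYP-D3(BJ)/def2-SVP to ωB97M-V/def2-TZVP//B3LYP-D3(BJ)/def2-SVP, in electronic energy in the gas phase, raises the barrier, counted from the separated molecules, by 4.6 kcal/mol.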